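Looking at the two structures, the forecaster thought of a ring closure between a dipole and a triple bond. To fix names: partner A is `[CH2-:8][N+:7]#[C:5]CC`, which bears C5, N7 and C8, and partner B is `C[C:6]#[C:3]Br`, which bears C3 and C6. As drawn, partner A has a formal negative charge on the methylene carbon C8 and a formal positive charge on N7, with an ethyl group on C5. Partner B has the bromine on C3 and a methyl group on C6. C5-C3 forms and C8-C6 forms, so a five-membered ring closes. In the drawn product the bond between C3 and C6 is a double bond where partner B had a triple bond, and the bond between C5 and N7 is a double bond where partner A had a triple bond.

On the barrier, the forecaster reasoned that the dipole has a high-lying occupied orbital and should react quickly with almost any multiple bond. It thought the bromine should pull down the empty orbital of the alkyne and make it a reasonable acceptor. A triple bond was expected to be somewhat more sluggish than a double bond, and the methyl and ethyl groups were expected to add a small cost. From all this the forecaster expected an easy climb out of the complex.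

On the geometry, the forecaster pictured the dipole as bent and carbene-like at C5, and it reasoned that C5 should be the more nucleophilic end. It judged C3 to be the more electrophilic carbon of the alkyne. The contact at C5 and C3 was therefore expected to be the tighter one at the saddle point, while the contact at C8 and C6 was expected to stay long. The forecaster reasoned that a strong release of energy and an easy climb should put the saddle point close to the reactant side.

Now the calculation, geometry to begin with. The optimised saddle point has a single imaginary frequency of 272i cm-1, and it shows a C5-C3 distance of 2.41 Å at the transition state. Here the forecast of 2.25 Å for C5-C3 came out 0.16 Å too short. The other contact comes out as a C8-C6 distance of 2.73 Å. The forecast of 2.75 Å for C8-C6 came out 0.02 Å too long, which counts as a hit. For reference, the ring at the end has a C5-C3 distance of 1.48 Å at the product end of the path and a C8-C6 distance of 1.51 Å.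

A note on convention for the energies: the level is ωB97M-V/def2-TZVP//B3LYP-D3(BJ)/def2-SVP in the gas phase and the energies are given in electronic energy, unless something else is named; a barrier is counted from the complex of the two partners. Splitting the climb into parts, the 7.2 kcal/mol of electronic energy to distort partner A, the 8.2 kcal/mol of electronic energy to distort partner B and the electronic interaction energy of -9.6 kcal/mol between them add up to the barrier of 5.8 kcal/mol in electronic energy above the separated molecules at B3LYP-D3(BJ)/def2-SVP in the gas phase. The number I want to remember is a barrier in electronic energy above the complex of the two partners at ωB97M-V/def2-TZVP//B3LYP-D3(BJ)/def2-SVP in the gas phase that comes to 13.5 kcal/mol. On that quantity, the blind forecast of 9.0 kcal/mol for the barrier in electronic energy above the complex of the two partners at ωB97M-V/def2-TZVP//B3LYP-D3(BJ)/def2-SVP in the gas phase came out 4.5 kcal/mol too low. The whole step comes with a reaction energy of -98.7 kcal/mol in electronic energy between the minima at the two ends of the path at ωB97M-V/def2-TZVP//B3LYP-D3(BJ)/def2-SVP in the gas phase.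

How far have the bonds come at the saddle point? Another convention: by bond order is meant the Wiberg bond order in the IAO basis, by charge the IAO charge, at B3LYP-D3(BJ)/def2-SVP. The computed structure carries a bond order of 0.19 for C5-C3 at the transition state and a bond order of 0.15 for C8-C6. In the triple bond of partner B I find a bond order of 2.60 for C3-C6. Also worth noting: on average the two forming bonds stand at 16% of their change in bond order. As for where the saddle point sits on the path, the blind forecast that the transition state would be early holds: this is an early transition state.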